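`C[C:9](C)(O[C:7](O)=[O:3])[C:5](N)=O`

C9-C7, C5-O3, C9-C5 and C7-O3 are the bonds to watch in `C[C:9](C)(O[C:7](O)=[O:3])[C:5](N)=O>>C[C:9]1(C)O[C@:7]1(O)[O:3][C:5](N)=O`. The bonds that change in this step: a carbon-carbon bond forms, a carbon-oxygen bond forms, a carbon-carbon bond breaks and a carbon-oxygen double bond becomes a single bond; the members of its class, steps that start from one molecule, drawn from two public data sets and recomputed here, share this pattern. The sorting looks at the changing bonds and at which of them share an atom, at nothing beyond in the molecule; the members hold up to 10 non-hydrogen atoms.

The reactant is one open-chain molecule built round C9, a quaternary carbon. C9 carries two methyl groups, the amide carbon C5 and one oxygen. That oxygen links C9 to C7, the carbon of a monoester of carbonic acid. C7 carries three oxygens: the linking oxygen, a hydroxyl group and O3, drawn as a carbonyl oxygen. C5 is a primary amide carbon, with its own carbonyl oxygen and an amino group. C9 and C7 have no direct bond in the reactant: they are joined through the linking oxygen. O3 and C5 lie four bonds apart along the chain, by way of C7, the linking oxygen and C9.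

C9-C5 breaks, and the amide carbon is lost from C9. C5-O3 forms, and that carbon is now bonded to O3. C9-C7 forms directly across the linking oxygen. C7-O3 drops to a single bond. At the saddle point the reacting atoms C9, C7, O3 and C5 form a ring of four atoms.

New in the product is a three-membered ring of C9, C7 and the linking oxygen, an epoxide. C9 bears the two methyl groups outside that ring. C7 bears the hydroxyl group and O3 outside it and is a stereocentre as drawn. O3 now joins C7 to C5, and the amide carbon, with its carbonyl oxygen and amino group, has become a carbamate carbon.

On geometries from B3LYP-D3(BJ)/def2-SVP throughout: electronic energies in the gas phase, with barriers from the minimum at the reactant end of the path. This step's barrier reads 99.7 kcal/mol at M06-2X/def2-TZVP and 97.8 kcal/mol at ωB97M-V/def2-TZVP, a move by -1.9 kcal/mol. In its class, 119 steps computed alike, the same change comes to +0.6 kcal/mol in the median and to between -1.3 kcal/mol and +2.0 kcal/mol in eight of ten: this step lies under the lower end of that span. A median move of +0.6 kcal/mol is less than the scatter around it: the allowance counts for more than the median; what carries over to a next step computed alike is the barrier at M06-2X/def2-TZVP plus the class's median, with an allowance of 1.9 kcal/mol, as an estimate of the barrier at ωB97M-V/def2-TZVP: in the class itself that held for eight of ten or more of the steps. Taken as it is, this step's barrier at M06-2X/def2-TZVP misses the one at ωB97M-V/def2-TZVP by 1.9 kcal/mol; the sum with the median, 100.3 kcal/mol, is 2.5 kcal/mol off, outside the allowance; here the barrier at M06-2X/def2-TZVP taken as it is lies nearer than the sum. The 119 steps counted include this step.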